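In `C=C(C1OCCO1)/[CH:2]=[CH:7]\[CH:5]=[CH:1]/[CH3:4]>>C=C(C1OCCO1)[CH2:2]/[CH:7]=[CH:5]\[CH:1]=[CH2:4]`, the methyl carbon C4 sits on C1, and C1 stands at one end of a chain that runs on through C5 and C7 to C2. At the opposite end, C2 is joined to a carbon that also carries a methylene end. That same carbon bears a five-membered ring with two oxygen atoms.

What has to change between the two drawings? H4 passes from the methyl carbon to the opposite end of the chain: H4-C2 forms and H4-C4 breaks. Along the chain, C4-C1 rises to a double bond, C1-C5 drops to a single bond, C5-C7 rises to a double bond and C7-C2 drops to a single bond. C4 ends up as a methylene end, and C2 ends up with two hydrogens. As drawn, from left to right, this step is a [1,5]-sigmatropic hydrogen shift.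

Where do the structures come from? The saddle point and the minima on both sides were optimised at B3LYP-D3(BJ)/def2-SVP, and every other level here is a single point on those geometries. That leaves the open questions. How high is the barrier at each level? What energy lies between the two ends of the step? How large is the gap between each single-point barrier and the one at the geometry's own level?

In what comes next, unless something else is named, barriers are counted from the reactant at its lowest located minimum and given in electronic energy, in the gas phase, at B3LYP-D3(BJ)/def2-SVP. The step has a 37.7 kcal/mol barrier at B3LYP-D3(BJ)/def2-SVP in the gas phase, in electronic energy, above the reactant at its lowest located minimum. One single point on those geometries yields a 39.5 kcal/mol barrier at M06-2X/def2-TZVP//B3LYP-D3(BJ)/def2-SVP in the gas phase, in electronic energy, above the reactant at its lowest located minimum. The second single point yields a 38.7 kcal/mol barrier at ωB97X-D/6-311+G(d,p)//B3LYP-D3(BJ)/def2-SVP in the gas phase, in electronic energy, above the reactant at its lowest located minimum.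

Now the two ends of the step. The calculation assigns a reaction energy of 3.1 kcal/mol at B3LYP-D3(BJ)/def2-SVP in the gas phase, in electronic energy, between the reactant and the product, each at its lowest located minimum. From the first single point comes a reaction energy of 1.0 kcal/mol at M06-2X/def2-TZVP//B3LYP-D3(BJ)/def2-SVP in the gas phase, in electronic energy, between the reactant and the product, each at its lowest located minimum. From the second comes a reaction energy of 0.5 kcal/mol at ωB97X-D/6-311+G(d,p)//B3LYP-D3(BJ)/def2-SVP in the gas phase, in electronic energy, between the reactant and the product, each at its lowest located minimum.

How do the two single-point barriers stand against the one at the geometry's own level? Taken in the same order, with B3LYP-D3(BJ)/def2-SVP as the reference, M06-2X/def2-TZVP//B3LYP-D3(BJ)/def2-SVP gives a barrier, counted from the reactant at its lowest located minimum, that is 1.8 kcal/mol higher, in electronic energy in the gas phase. For the second single point, with B3LYP-D3(BJ)/def2-SVP as the reference, ωB97X-D/6-311+G(d,p)//B3LYP-D3(BJ)/def2-SVP moves the barrier, counted from the reactant at its lowest located minimum, by no more than 1.0 kcal/mol, in electronic energy in the gas phase: the two values count as about the same.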